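Which bonds have to be made, and which broken, in `C[C:5]#[N+:6][O-:8].[CH2:2]=[O:9]>>C[C:5]1=[N:6][O:8][CH2:2][O:9]1`?

As drawn, from left to right, this step is a 1,3-dipolar cycloaddition of a nitrile oxide to a carbonyl group.

Two bonds form: C5-O9 and O8-C2. No pair of atoms bonded on the left stands apart on the right, and the change in the old bonds is one of multiplicity. C5-N6, a triple bond on the left, is a double bond on the right, and O9-C2 drops to a single bond.

What are the molecules on the two sides? On the left stand acetonitrile oxide, with a formal plus charge on N6 and a formal minus charge on O8, and formaldehyde. On the right stands one neutral molecule without formal charges, a five-membered ring of C5, N6, O8, C2 and O9.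

What sits at the reacting atoms? C5 bears a methyl group, and C2 bears two hydrogens.

One set of geometries, optimised at B3LYP-D3(BJ)/def2-SVP, serves both levels; a reaction energy is the difference between the separate, relaxed molecules of the two sides; the comparison is of electronic energies in the gas phase.

This step's reaction energy is -36.7 kcal/mol at B3LYP-D3(BJ)/def2-SVP and -34.2 kcal/mol at B3LYP-D3(BJ)/def2-TZVP; that is a shift of +2.5 kcal/mol.

Among the 73 steps counted for this class, shifts run from +2.8 kcal/mol to +4.9 kcal/mol in eight cases of ten, with a median of +3.9 kcal/mol; this step, one of those counted, lies under that span.

For a further step of this class, the estimate of the reaction energy at B3LYP-D3(BJ)/def2-TZVP is the value at B3LYP-D3(BJ)/def2-SVP plus 3.9 kcal/mol, usually to within 1.1 kcal/mol, that span's farthest reach from its median; the margin is on the shift between the two levels alone, not on how accurate either level is.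

On this step: -36.7 kcal/mol plus 3.9 kcal/mol gives -32.8 kcal/mol, where B3LYP-D3(BJ)/def2-TZVP gives -34.2 kcal/mol; the difference, 1.4 kcal/mol, is outside the margin.

How often such an estimate holds was counted on some computed cases of the class; for further cases it may hold less often.

This step's reaction energy is better taken from ωB97M-V/def2-TZVP, which on the same geometries gives -44.1 kcal/mol.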